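Start from the reactant as drawn, `C[C:5](=[C:2]=N)[NH:8][CH2:4]C`. The nitrogen N8 carries one hydrogen and links two carbons. On one side lies C4, which bears a methyl group and the hydrogen H4. On the other side lies C5, which bears a methyl group and is doubly bonded to C2. C2 in turn is doubly bonded to a terminal nitrogen that carries a hydrogen, so C2 is the middle atom of a cumulated unit.

Which bonds must change to reach `[H]/N=[CH:2]/[C:5](C)=[NH+:8]\[CH-:4]C`? C4-H4 breaks and C2-H4 forms. In the drawing of the product, N8 has a positive formal charge and C4 a negative one. The reacting atoms H4, C4, N8, C5 and C2 make up a ring of five atoms at the transition state.

What would one expect from the structures alone? The forecaster reasoned that the product, with its separated charges and nothing around it to stabilize them, should lie high above the neutral reactant. It thought that the methyl group on C4 would do nothing to spread the negative charge. The forecaster argued that the linear cumulated unit would resist being brought near H4, and from this a high barrier was expected. The forecaster inferred that a transition state on the way to so costly a product should be late. It reasoned that C4-H4 would be largely broken while C2-H4 was still being made, so the breaking was expected to run ahead of the making. The forecaster pictured the hydrogen passing over in a single motion, so that the path should run in one stage.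

Two conventions are needed to follow the path. For the energies, barriers are counted from the minimum at the reactant end of the path; unless something else is named they are given in electronic energy, in the gas phase, at B3LYP-D3(BJ)/def2-SVP. For the bonds, by bond order is meant the Wiberg bond order in the IAO basis, by charge the IAO charge.

Where does H4 stand near the reactant end? The calculation gives a point there: 3% into the stretch of the path in which the bonds change, the electronic energy at B3LYP-D3(BJ)/def2-SVP in the gas phase stands at 11.1 kcal/mol above the minimum at the reactant end of the path; C2-H4 is 1.99 Å long (bond order 0.06), C4-H4 is 1.13 Å long (0.87).

How high is the top of the path? The calculation gives a 31.6 kcal/mol barrier in electronic energy above the minimum at the reactant end of the path at B3LYP-D3(BJ)/def2-SVP in the gas phase. On the same geometries it gives a 37.2 kcal/mol barrier in electronic energy above the minimum at the reactant end of the path at ωB97M-V/def2-TZVP//B3LYP-D3(BJ)/def2-SVP in the gas phase. On the height: the blind forecast of 55.0 kcal/mol for the barrier in electronic energy above the minimum at the reactant end of the path at B3LYP-D3(BJ)/def2-SVP in the gas phase was 23.4 kcal/mol too high.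

Where on the path does this top lie? By the calculation, the transition state comes at 41% of the stretch of the path in which the bonds change. On the position: the blind forecast that the transition state would be late does not hold: judged by how far the bond changes have come, the transition state is central.

How do the two bonds to H4 compare at the top? There, C4-H4 and C2-H4 are about equally far along at the transition state. On the sequence: the blind forecast that C4-H4 would change before C2-H4 along the path stays open: the calculation does not settle it.

What remains to look at is the place of H4 near the product end, where the distance to C4 and the distance to C2 can be set beside each other once again. The calculation gives this point: 96% into the stretch of the path in which the bonds change, the electronic energy at B3LYP-D3(BJ)/def2-SVP in the gas phase stands at 18.9 kcal/mol above the minimum at the reactant end of the path; C2-H4 is 1.12 Å long (bond order 0.88), C4-H4 is 2.21 Å long (0.05).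

One question is left, the shape of the path as a whole between these two ends. On that shape: the blind forecast that the path would run in one stage holds: the path runs in one stage.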